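In `C[C:5](C)=[N+:9](C(F)(F)F)[BH3-:1]>>C[CH:5](C)[N:9](C(F)(F)F)[BH2:1]` the bond to be made is H1-C5 and the bond to be broken is B1-H1. The step drawn here, read from left to right, is a hydride shift from boron to carbon in the Lewis adduct of a borane and an imine. The step starts from the Lewis adduct of the borane and the imine, and the B-N bond stays; the saddle point and the path are computed here for that adduct alone, in the gas phase. The reactant has B1 bonded to N9 and to three hydrogens, H1 among them, and the drawing gives B1 a formal negative charge and N9 a formal positive charge. N9 also bears a trifluoromethyl group and is double-bonded to C5, which carries two methyl groups. H1 leaves B1 and becomes the fourth neighbour of C5, and C5-N9 drops to a single bond. In the product, C5 bears the former H1, two methyl groups and N9, an isopropyl group on nitrogen. N9 is a neutral nitrogen with three single bonds, to C5, to B1 and to the carbon of the trifluoromethyl group. B1 is neutral, with two hydrogens and N9 as its neighbours. A barrier is counted from the reactant at its lowest located minimum; every barrier here is an electronic energy at B3LYP-D3(BJ)/def2-SVP; the geometries are those optimised in the gas phase, and a solvent model enters by single-point energies on them. In the gas phase this step's barrier is 17.0 kcal/mol; in a conductor-like polarizable continuum model of acetonitrile it is 19.4 kcal/mol; the shift with the change of medium is +2.4 kcal/mol. Looking at all 108 counted steps of this class, the shift of the barrier has +2.7 kcal/mol as its median and +1.9 kcal/mol to +3.3 kcal/mol as the span of eight in ten; this step is one of the counted; it lies within that span. When a further step of the class is taken up, the barrier in the conductor-like model of acetonitrile is estimated as the one in the gas phase plus 2.7 kcal/mol; the margin on that is 0.8 kcal/mol (so far does the span reach from its median); what the margin covers is the shift's spread among the counted steps, not a model's error. This step's barrier by the rule is 17.0 kcal/mol plus 2.7 kcal/mol, which is 19.7 kcal/mol, beside 19.4 kcal/mol computed in the conductor-like model of acetonitrile, so that 0.3 kcal/mol lies between the two, inside the margin; the barrier in the gas phase, left as it is, lies 2.4 kcal/mol from the value computed in the conductor-like model of acetonitrile.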